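`CC(C)(c1ccco1)[C:3]#[CH:4].C1CO[BH:9]O1`

How can one step have several barriers, and what does each of them count?

Start with what is drawn. C3 is an alkyne carbon, and its neighbour on the substituent side is a carbon that bears two methyl groups and a furan ring. C4, at the end of the triple bond, carries one hydrogen of its own. In the other molecule, B9 sits in a five-membered ring, bonded to two ring oxygens and to H9. The step as drawn is `CC(C)(c1ccco1)[C:3]#[CH:4].C1CO[BH:9]O1>>CC(C)(c1ccco1)[C:3](=[CH2:4])[B:9]1OCCO1`. Two bonds form, C3-B9 and C4-H9, and one breaks, B9-H9. The carbon-carbon triple bond of the alkyne appears as a double bond in the product.

The step drawn here, read from left to right, is a hydroboration of an alkyne by a free monomeric borane, boron and hydrogen adding to one side over four centres.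

Three questions are open. How high does the saddle point of this step lie? From where is that height counted? How far does the number depend on the method?

We need a convention now: what follows is electronic energy at ωB97M-V/def2-TZVP on geometries from B3LYP-D3(BJ)/def2-SVP in the gas phase, with each barrier counted from the separated molecules, wherever nothing else is named. The calculation assigns the step a 33.6 kcal/mol barrier in electronic energy above the separated molecules at ωB97M-V/def2-TZVP//B3LYP-D3(BJ)/def2-SVP in the gas phase.

Your several numbers have two sources here, and the starting point of the count is the one to take up next. The two molecules can stand apart, or they can sit in the complex they form at the reactant end of the path. Take the second starting point and the same saddle point carries a 39.8 kcal/mol barrier in electronic energy above the complex of the two partners at ωB97M-V/def2-TZVP//B3LYP-D3(BJ)/def2-SVP in the gas phase. The same question can be put to the method that supplied the geometries: counted from the complex of the two partners the barrier in electronic energy at B3LYP-D3(BJ)/def2-SVP in the gas phase is 8.2 kcal/mol higher than counted from the separated molecules. One caution: in a basis of this size each partner borrows the other's basis functions once the two are close, which lowers the complex and the transition state by a few kcal/mol against the separated molecules (basis-set superposition).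

The second source is the method. Now the structures stay fixed, and the method alone changes from one calculation to the next. One set of structures, the saddle point and the minima on both sides as optimised at B3LYP-D3(BJ)/def2-SVP, gives a barrier in electronic energy above the separated molecules in the gas phase of 29.6 kcal/mol at B3LYP-D3(BJ)/def2-SVP, 39.9 kcal/mol at B3LYP/6-31G(d), 36.3 kcal/mol at B3LYP-D3(BJ)/def2-TZVP, 23.7 kcal/mol at PBE0-D3(BJ)/def2-SVP and 33.6 kcal/mol at ωB97M-V/def2-TZVP.

Each of these can also be read as a shift against the method that made the geometries. Set against B3LYP-D3(BJ)/def2-SVP, B3LYP/6-31G(d)//B3LYP-D3(BJ)/def2-SVP raises the barrier, counted from the separated molecules, by 10.3 kcal/mol; both barriers are in electronic energy in the gas phase. A second comparison runs against the same reference: set against B3LYP-D3(BJ)/def2-SVP, B3LYP-D3(BJ)/def2-TZVP//B3LYP-D3(BJ)/def2-SVP raises the barrier, counted from the separated molecules, by 6.7 kcal/mol; both barriers are in electronic energy in the gas phase. A third completes the set: set against B3LYP-D3(BJ)/def2-SVP, PBE0-D3(BJ)/def2-SVP//B3LYP-D3(BJ)/def2-SVP lowers the barrier, counted from the separated molecules, by 5.9 kcal/mol; both barriers are in electronic energy in the gas phase.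

And where does the step lead? The step has a reaction energy of -43.8 kcal/mol in electronic energy between the minima at the two ends of the path at B3LYP-D3(BJ)/def2-SVP in the gas phase. It also has a reaction energy of -42.2 kcal/mol in electronic energy between the minima at the two ends of the path at ωB97M-V/def2-TZVP//B3LYP-D3(BJ)/def2-SVP in the gas phase.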